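`c1cncc([C:3](=[O:2])[CH2:6][SiH3:7])c1`

What has to be known before anyone quotes an energy for this molecule? The structures come first. C3 is a carbonyl carbon: it holds O2 through a double bond, and it carries a pyridine ring on one side and the methylene carbon C6 on the other. C6 bears the silyl group through Si7, so Si7 and O2 are linked through C6 and C3. The step as drawn is `c1cncc([C:3](=[O:2])[CH2:6][SiH3:7])c1>>c1cncc([C:3]([O:2][SiH3:7])=[CH2:6])c1`.

As drawn, from left to right, this step is a 1,3-shift of a silyl group from carbon to oxygen.

Si7-O2 forms and Si7-C6 breaks. C3-O2 drops to a single bond, and C6-C3 rises to a double bond. The pyridine ring is drawn alike on both sides.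

Two questions remain open. How high is the barrier of this step? And when somebody names that barrier, which of several possible numbers is meant? A sceptic fixes the terms before accepting any figure: unless something else is named, an energy here is an electronic energy at ωB97M-V/def2-TZVP on geometries from B3LYP-D3(BJ)/def2-SVP in the gas phase and a barrier is counted from the reactant at its lowest located minimum. For this step the calculation finds a 27.1 kcal/mol barrier in electronic energy above the reactant at its lowest located minimum at ωB97M-V/def2-TZVP//B3LYP-D3(BJ)/def2-SVP in the gas phase.

That figure describes a molecule with no vibrations, so what becomes of it once they are counted? The next kind of energy brings a 26.4 kcal/mol barrier in electronic energy with zero-point energy above the reactant at its lowest located minimum at ωB97M-V/def2-TZVP//B3LYP-D3(BJ)/def2-SVP in the gas phase. A check on the geometry level is available too: at B3LYP-D3(BJ)/def2-SVP in the gas phase, electronic energy with zero-point energy in place of electronic energy moves the barrier, counted from the reactant at its lowest located minimum, by 0.7 kcal/mol: the two values count as about the same.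

What does the enthalpy of activation add? It is the heat taken up at constant pressure in passing to the saddle point. Here the step has a 25.9 kcal/mol barrier in enthalpy above the reactant at its lowest located minimum at ωB97M-V/def2-TZVP//B3LYP-D3(BJ)/def2-SVP in the gas phase. At B3LYP-D3(BJ)/def2-SVP in the gas phase, enthalpy in place of electronic energy lowers the barrier, counted from the reactant at its lowest located minimum, by 1.2 kcal/mol.

Free energy is the next thing to ask for, and the computed value is a 27.6 kcal/mol barrier in free energy (harmonic, 1 atm) above the reactant at its lowest located minimum at ωB97M-V/def2-TZVP//B3LYP-D3(BJ)/def2-SVP in the gas phase. Does the handling of the low modes matter? Treated after Grimme, they leave the step with a 27.1 kcal/mol barrier in free energy (low modes after Grimme, 1 atm) above the reactant at its lowest located minimum at ωB97M-V/def2-TZVP//B3LYP-D3(BJ)/def2-SVP in the gas phase.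

One choice is still open, the standard state. The harmonic treatment, referred to the other standard state, comes to a 27.6 kcal/mol barrier in free energy (harmonic, 1 M) above the reactant at its lowest located minimum at ωB97M-V/def2-TZVP//B3LYP-D3(BJ)/def2-SVP in the gas phase. The Grimme treatment, referred to that standard state, comes to a 27.1 kcal/mol barrier in free energy (low modes after Grimme, 1 M) above the reactant at its lowest located minimum at ωB97M-V/def2-TZVP//B3LYP-D3(BJ)/def2-SVP in the gas phase.

Where does the step lead once the saddle point is crossed? The path has a reaction energy that comes to -4.8 kcal/mol in electronic energy between the minima at the two ends of the path at B3LYP-D3(BJ)/def2-SVP in the gas phase. It also has a reaction energy that comes to -7.3 kcal/mol in electronic energy between the minima at the two ends of the path at ωB97M-V/def2-TZVP//B3LYP-D3(BJ)/def2-SVP in the gas phase.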